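For the reaction `[CH:9]#[N+:1][NH-:8].N#CC[C:3]1=[CH:7]CCCC1>>N#CC[C@@:3]12CCCC[C@@H:7]1[CH:9]=[N:1][NH:8]2`, where does the transition state lie on the path, how far have the new bonds come there and how high is the barrier?

In `[CH:9]#[N+:1][NH-:8]` the chain has three heavy atoms. C9 carries one hydrogen and is triply bonded to N1. N1 carries the formal positive charge and is singly bonded to N8. N8 carries one hydrogen and the formal negative charge.

In `N#CC[C:3]1=[CH:7]CCCC1` the six-membered carbon ring holds one double bond, between C3 and C7. C7 carries one hydrogen. C3 carries no hydrogen; its substituent is a methylene group that ends in the cyano group, and this side chain is drawn alike on both sides of the arrow. The other four ring carbons are methylene groups.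

The step drawn here, read from left to right, is a 1,3-dipolar cycloaddition of a nitrile imine to an alkene.

The product `N#CC[C@@:3]12CCCC[C@@H:7]1[CH:9]=[N:1][NH:8]2` holds a six-membered ring fused to a five-membered ring, and the formal charges are gone. Two bonds form: C9-C7 and N8-C3. C7-C3 drops to a single bond. C9-N1 is drawn triple in the reactant and double in the product. C3 and C7 are drawn as stereocentres, and C9 and N8 each keep their hydrogen.

Unless something else is named, an energy here is an electronic energy at B3LYP-D3(BJ)/def2-SVP in the gas phase and a barrier is counted from the complex of the two partners. Bond orders are Wiberg bond orders in the IAO basis and charges are IAO charges. The atoms to watch along the path are C9 with C7 and N8 with C3.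

Where does the transition state lie? The transition state comes at 30% of the stretch of the path in which the bonds change. For the atom pairs C9, C7 and N8, C3, the point at 30% of the stretch of the path in which the bonds change has an electronic energy at B3LYP-D3(BJ)/def2-SVP in the gas phase of 12.5 kcal/mol above the complex of the two partners, with 2.25 Å for C9-C7 (bond order 0.29), 2.43 Å for N8-C3 (0.21).

How far have the two forming bonds come in bond order at the transition state? The two forming bonds have made 25% of their change in bond order at the transition state, on average: by that measure (under 40% early, over 60% late) it is early; where it lies on the way, in per cent of the stretch, is another measure.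

How high is the barrier? The calculation gives a barrier that comes to 12.5 kcal/mol above the complex of the two partners, in electronic energy at B3LYP-D3(BJ)/def2-SVP in the gas phase, and beside it stands a barrier that comes to 14.8 kcal/mol above the complex of the two partners, in electronic energy at ωB97M-V/def2-TZVP//B3LYP-D3(BJ)/def2-SVP in the gas phase.

The path has a single stage. Take C9 with C7 and N8 with C3 once more: the point at 97% of the stretch of the path in which the bonds change has an electronic energy at B3LYP-D3(BJ)/def2-SVP in the gas phase of 39.2 kcal/mol below the complex of the two partners, with 1.55 Å for C9-C7 (bond order 0.98), 1.71 Å for N8-C3 (0.86). The path goes on beyond the point at 97% of that stretch: the energy there is still 13.4 kcal/mol above the minimum at the product end of the path. The calculation finds a -52.6 kcal/mol reaction energy between the minima at the two ends of the path, in electronic energy at B3LYP-D3(BJ)/def2-SVP in the gas phase.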